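The forecaster reasoned from this drawing alone: `OC[C@@H](CC)Nc1nc(NCc2[c:5]([cH:9][cH:7]c(c2)C)O)c2c(n1)n(cn2)C(C)C.[CH3:3]>>CC(n1c2c(nc1)c(NCC1[C:5]([C@@H:9]([CH3:3])[CH:7]=C(C=1)C)O)nc(N[C@H](CC)CO)n2)C`. It thought that C9 would turn tetrahedral as the new C9-C3 bond formed, and it pictured a delocalized radical left on the ring. The step is an attack of a small carbon radical on a ring carbon of a six-membered aromatic ring.

The forecaster reasoned that the methyl radical would bring only weak polar effects. The forecaster argued that the hydroxyl group on C5 would help the developing radical and trim the barrier slightly. The forecaster assumed that the ring methyl group and the aminomethyl arm should have only small electronic effects. It judged that C9 should face minimal hindrance because it carries only hydrogen. The forecaster reasoned that the lost aromatic character should offset much of the energy gained from the strong new bond. Bringing two separate species together was expected to cost translational and rotational entropy, and that cost should come on top of the electronic barrier. The forecaster concluded that the free energy barrier should be the electronic part plus that entropy charge.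

The forecaster thought that the addition would release energy but with a reduced driving force. It inferred that the transition state should be early, though not extremely so. It concluded that the methyl carbon should stay distant from C9 at that point.

For the rest of these notes, gas-phase free energy (low modes after Grimme, 298 K, 1 atm) is meant, measured from the isolated molecules. The source of the energies and structures is OrbMol v2 (a neural network potential).

For methyl addition at C9, the calculation finds a barrier that comes to 19.4 kcal/mol. The blind forecast of 17.0 kcal/mol for the barrier turned out 2.4 kcal/mol too low. The step as drawn carries a reaction energy that comes to -4.9 kcal/mol between the separate, relaxed molecules of the two sides. The barrier belongs to one initial conformer.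

Now the geometry. In the product as drawn, C9-C5 and C7-C9 each drop to a single bond. The ring around C9 has C9-C5 at 1.39 Å at the path's reactant end, beside C7-C9 measuring 1.38 Å at the reactant end. Next stand C9-C5 at 1.41 Å at the saddle and C7-C9 at 1.41 Å in the transition state. Then come C9-C5 at 1.50 Å in the path's last minimum and C7-C9 at 1.50 Å at the product end. The new bond shows C9-C3 of length 1.54 Å at the path's end. For the same bond the calculation shows C9-C3 at 2.19 Å in the transition state. The guess of 2.28 Å for C9-C3 came out 0.09 Å too long. The potential was trained to match ωB97M-V with def2-TZVPD. A fit to DFT on steps of this kind raised the energy of the separated reactants by four tenths of a kcal/mol.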